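In `[BH3-:8][NH3+:3].C[C:2](C)=[N:1]c1cc(F)cc(F)c1>>[BH2:8][NH2:3].C[CH:2](C)[NH:1]c1cc(F)cc(F)c1`, H3-N1 and H8-C2 have to form, and H3-N3 and B8-H8 have to break. The left side shows two molecules. One is ammonia-borane, `[BH3-:8][NH3+:3]`, drawn with a negative formal charge on boron and a positive one on nitrogen: B8 and N3 are joined, B8 carries three hydrogens, among them H8, and N3 carries three, among them H3. The other is the imine `C[C:2](C)=[N:1]c1cc(F)cc(F)c1`, whose C2 bears two methyl groups and is doubly bonded to N1, and whose N1 bears a phenyl ring with two fluorine atoms, both meta to the carbon attached to N1. Reading the hydrogens across the arrow gives their routes. H3 leaves N3 and ends on N1, a passage from nitrogen to nitrogen. H8 leaves B8 and ends on C2, a passage from boron to carbon. Each hydrogen crosses from one molecule to the other, and each end of the imine double bond receives one of them, so C2-N1 drops to a single bond. Counting neighbours as drawn makes the bookkeeping plain: C2 goes from three neighbours to four, N1 from two to three, while B8 and N3 each go from four to three. B8 and N3 remain joined in the aminoborane `[BH2:8][NH2:3]`, now with two hydrogens on each and with the formal charges gone. C2 and N1 remain joined in the amine `C[CH:2](C)[NH:1]c1cc(F)cc(F)c1`, where C2 has become the carbon of an isopropyl group that bears the former H8 and N1 bears the former H3. All these changes belong to the same step, which passes through one saddle point. How high is that saddle point?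

Each number in a solvent rests on single points at the gas-phase geometries, in electronic energy at B3LYP-D3(BJ)/def2-SVP, and is set against the gas phase; the barrier is counted from the complex of the two partners; up to 0.5 kcal/mol counts as about the same. For the transfer of H3 and H8 the calculation finds a barrier of 19.3 kcal/mol in the gas phase. In the conductor-like model acetonitrile raises the barrier by 4.5 kcal/mol and toluene raises it by 2.5 kcal/mol. Every bond of the two methyl groups on C2 stays as drawn in the product. In SMD acetonitrile raises the barrier by 5.6 kcal/mol and toluene raises it by 2.9 kcal/mol. For acetonitrile SMD leaves the barrier 1.1 kcal/mol above the conductor-like model's, the larger of the two gaps between the models. The aryl ring on N1 and its two fluorine atoms likewise stay as drawn. Charges are IAO charges. The named atoms are, as drawn, the boron B8 and nitrogen N3 of ammonia-borane with their hydrogens H8 and H3, and the imine carbon C2 and imine nitrogen N1; at them H3-N1 and H8-C2 form, H3-N3 and B8-H8 break, and C2-N1 drops to a single bond. At the transition state the named atoms bear about as much charge, signs aside, as at the reactant end of the path. In every 100 steps computed alike whose named atoms bear about as much charge, signs aside, at the transition state, acetonitrile in the conductor-like model lowers the barrier in 46, raises it in 18 and leaves it about the same in 36: this step belongs to the 18 with the higher barrier; in SMD acetonitrile raises this step's barrier.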